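`c1coc(-c2c[c:9]([O:2][CH2:6][CH:4]=[CH2:13])[cH:8][cH:12][cH:3]2)n1`

Which ring carbon does the three-carbon chain on the oxygen reach, and how high is the barrier on each route?

Start with what all the routes share. Here is the molecule, labelled for one of them: `c1c[c:9]([O:2][CH2:6][CH:4]=[CH2:13])[cH:11][c:10](-c2ncco2)c1`. O2 joins C9 of the benzene ring to the chain of C6, C4 and C13, and the chain carries its double bond between C4 and C13. On all four paths O2-C6 breaks, and C13 forms a new bond to a ring carbon next to C9. C9-O2 rises to a double bond, C6-C4 rises to a double bond, and C4-C13 drops to a single bond.

The paths part at the ring carbon. C9 has two neighbours in the ring that carry hydrogen. One is C11, which stands between C9 and C10, and C10 bears the five-membered ring with its oxygen and nitrogen. Path 4 goes there: `c1c[c:9]([O:2][CH2:6][CH:4]=[CH2:13])[cH:11][c:10](-c2ncco2)c1>>C1=C[C:9](=[O:2])[C@H:11]([CH2:13][CH:4]=[CH2:6])[C:10](c2ncco2)=C1`. Path 3 forms the same new bond, C11-C13, and its product is drawn as `[CH2:6]=[CH:4][CH2:13][C@@H:11]1[C:9](=[O:2])C=C[CH:3]=[C:10]1c1ncco1`, and that of path 4 as `[CH2:6]=[CH:4][CH2:13][C@H:11]1[C:9](=[O:2])C=CC=[C:10]1c1ncco1`; the two are mirror images, but the hand drawn is arbitrary, since every path from this achiral reactant gives both enantiomers. The other neighbour is C8, and path 2 goes there: `c1coc(-c2c[c:9]([O:2][CH2:6][CH:4]=[CH2:13])[cH:8][cH:12][cH:3]2)n1>>C1=C(c2ncco2)[CH:3]=[CH:12][C@H:8]([CH2:13][CH:4]=[CH2:6])[C:9]1=[O:2]`. Path 1 also forms C8-C13, and its product `[CH2:6]=[CH:4][CH2:13][C@@H:8]1[CH:12]=[CH:3]C(c2ncco2)=C[C:9]1=[O:2]` is drawn, just as arbitrarily, as the mirror image of `[CH2:6]=[CH:4][CH2:13][C@H:8]1[CH:12]=[CH:3]C(c2ncco2)=C[C:9]1=[O:2]` of path 2. The ring of six atoms at the saddle point is a chair on paths 3 and 1 and a boat on paths 4 and 2.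

Two questions are open, then. How far have the bonds come at each transition state? And how high is each barrier, counted from the common reactant?

Take the transition states in turn, and note that the bond orders are of Wiberg's kind, in the IAO basis and the charges are IAO charges, at B3LYP-D3(BJ)/def2-SVP. On path 4, the two forming and breaking bonds have made 54% of their change in bond order on average at the transition state of path 4. O2-C6 is further along than C11-C13 at the transition state of path 4, and the calculation finds a synchronicity of 0.69 at the transition state of path 4. On path 3, the two forming and breaking bonds have made 54% of their change in bond order on average at the transition state of path 3. At the transition state of path 3, C11-C13 is less advanced than O2-C6, with a synchronicity of 0.74 at the transition state of path 3. Turning to C8, on path 2 the two forming and breaking bonds have made 55% of their change in bond order on average at the transition state of path 2. O2-C6 is further along than C8-C13 at the transition state of path 2, with a synchronicity of 0.67 at the transition state of path 2. On path 1, the two forming and breaking bonds have made 54% of their change in bond order on average at the transition state of path 1. At the transition state of path 1, C8-C13 is less advanced than O2-C6, with a synchronicity of 0.73 at the transition state of path 1. The transition state is central in all four paths.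

Now the energies. Energies are given in electronic energy at ωB97M-V/def2-TZVP//B3LYP-D3(BJ)/def2-SVP in the gas phase and a barrier is counted from the reactant at its lowest located minimum, unless something else is named. Here the four paths stand, in rising order of the barrier in electronic energy above the reactant at its lowest located minimum at ωB97M-V/def2-TZVP//B3LYP-D3(BJ)/def2-SVP in the gas phase: path 3, 38.6 kcal/mol; path 1, 40.5 kcal/mol; path 4, 43.1 kcal/mol; path 2, 45.3 kcal/mol. For the two chair paths, the barrier in electronic energy above the reactant at its lowest located minimum at ωB97M-V/def2-TZVP//B3LYP-D3(BJ)/def2-SVP in the gas phase of path 3 lies 1.9 kcal/mol below that of path 1. On that gap, path 3 is favoured over path 1, of the paths computed. For the two paths that form C11-C13, the barrier in electronic energy above the reactant at its lowest located minimum at ωB97M-V/def2-TZVP//B3LYP-D3(BJ)/def2-SVP in the gas phase of path 4 lies 4.5 kcal/mol above that of path 3.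

Last come the products. Across the four paths, in rising order of the reaction energy in electronic energy between the reactant and the product, each at its lowest located minimum at ωB97M-V/def2-TZVP//B3LYP-D3(BJ)/def2-SVP in the gas phase: path 3, 8.2 kcal/mol, and path 4, 8.2 kcal/mol, about the same; path 1, 9.5 kcal/mol, and path 2, 9.5 kcal/mol, about the same. Does the reaction energy go along with the barrier here?

Among the four paths, in three of the four pairs that differ in both, the lower barrier in electronic energy above the reactant at its lowest located minimum at ωB97M-V/def2-TZVP//B3LYP-D3(BJ)/def2-SVP in the gas phase goes with the lower reaction energy between the reactant and the product, each at its lowest located minimum, in the other one with the higher; in two further pairs the barrier differs though the reaction energy does not.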